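Two bonds have to be made in `[CH:1]#[N+:9][CH2-:7].C1CC1[CH:6]=[CH2:2]>>C1CC1[C@@H:6]1[CH2:7][N:9]=[CH:1][CH2:2]1`: C1-C2, between the carbon of the triple bond and the terminal methylene of the alkene, and C7-C6, between the negatively charged methylene carbon and the alkene carbon that bears the three-membered ring. No bond is drawn as breaking outright. C2-C6 drops to a single bond, and the triple bond to nitrogen becomes a double bond. N9 carries a formal positive charge and C7 a formal negative charge on the left of the arrow; on the right both are neutral. The step drawn here, read from left to right, is a 1,3-dipolar cycloaddition of a nitrile ylide to an alkene. The product `C1=NC[C@@H](C2CC2)C1` is a five-membered ring with one nitrogen, and the three-membered ring stays on as a substituent.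

How high is the saddle point between these structures? From which point on the path is that height counted, and does the figure stay put when the same geometries go to another level?

The setting, unless another is named: electronic energy, ωB97M-V/def2-TZVP//B3LYP-D3(BJ)/def2-SVP, the gas phase, with a barrier measured from the separated molecules. The calculation assigns this saddle point a barrier of 8.8 kcal/mol above the separated molecules, in electronic energy at ωB97M-V/def2-TZVP//B3LYP-D3(BJ)/def2-SVP in the gas phase. That count begins with the two molecules apart. The path itself has a minimum at its reactant end, and this is a second place to start. From this minimum the same saddle point carries a barrier of 12.8 kcal/mol above the complex of the two partners, in electronic energy at ωB97M-V/def2-TZVP//B3LYP-D3(BJ)/def2-SVP in the gas phase. The two zeros can also be compared at the level of the geometry optimisation. Counted from the complex of the two partners the barrier in electronic energy at B3LYP-D3(BJ)/def2-SVP in the gas phase is 4.9 kcal/mol higher than counted from the separated molecules. Keep basis-set superposition in mind: with a double-zeta basis, partners that sit close use each other's basis functions, so the complex and the saddle point both come out a few kcal/mol too low relative to the separated molecules.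

The second matter is the level. The geometries now stay as they are, and only the method for the energy changes. The barrier in electronic energy above the separated molecules in the gas phase, always with the saddle point and the minima on both sides as optimised at B3LYP-D3(BJ)/def2-SVP, comes to 6.2 kcal/mol at B3LYP-D3(BJ)/def2-SVP, 7.6 kcal/mol at M06-2X/6-311+G(d,p), 8.6 kcal/mol at ωB97X-D/6-311+G(d,p), 9.9 kcal/mol at ωB97X-D/def2-TZVP and 8.8 kcal/mol at ωB97M-V/def2-TZVP. Set against the level of the geometries, one method at a time, going from B3LYP-D3(BJ)/def2-SVP to M06-2X/6-311+G(d,p)//B3LYP-D3(BJ)/def2-SVP, in electronic energy in the gas phase, raises the barrier, counted from the separated molecules, by 1.4 kcal/mol. Likewise, going from B3LYP-D3(BJ)/def2-SVP to ωB97X-D/6-311+G(d,p)//B3LYP-D3(BJ)/def2-SVP, in electronic energy in the gas phase, raises the barrier, counted from the separated molecules, by 2.4 kcal/mol. In the same comparison, going from B3LYP-D3(BJ)/def2-SVP to ωB97X-D/def2-TZVP//B3LYP-D3(BJ)/def2-SVP, in electronic energy in the gas phase, raises the barrier, counted from the separated molecules, by 3.7 kcal/mol.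

Where the step leads is the last question. The step has a reaction energy that comes to -71.7 kcal/mol between the minima at the two ends of the path, in electronic energy at ωB97M-V/def2-TZVP//B3LYP-D3(BJ)/def2-SVP in the gas phase. The same path has a reaction energy that comes to -64.4 kcal/mol between the minima at the two ends of the path, in electronic energy at B3LYP-D3(BJ)/def2-SVP in the gas phase.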